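`C[Si](C)(C)/[CH:1]=[CH:3]/[CH:2]=[CH2:7].O=[N+]([O-])[CH:9]=[CH2:4]>>C[Si](C)(C)[C@@H:1]1[CH:3]=[CH:2][CH2:7][C@@H:9]([N+](=O)[O-])[CH2:4]1`

`C/[CH:1]=[CH:3]/[CH:2]=[CH2:7].O=[N+]([O-])[CH:9]=[CH2:4]>>C[C@H:1]1[CH:3]=[CH:2][CH2:7][C@H:9]([N+](=O)[O-])[CH2:4]1`

The pair shown is made of two reactions of a single class: from left to right as drawn, a Diels-Alder reaction each time.

Both the trimethylsilyl member and the methyl member have nitroethene on the left-hand side, with the nitro group on C9 and a methylene end at C4. The left-hand side of each member also holds a diene with the four-carbon chain C1, C3, C2, C7, drawn with double bonds at C1-C3 and C2-C7 and with a methylene end at C7. The right-hand side of each member is one molecule, a cyclohexene with a ring of six carbons, C1, C3, C2, C7, C9 and C4, and with the nitro group on C9. This right-hand side has two new bonds, C7-C9 and C1-C4, which the left-hand side lacks. C3-C1 drops to a single bond, C7-C2 drops to a single bond, and C9-C4 drops to a single bond, while C2-C3 rises to a double bond. No two atoms bonded on the left-hand side are parted on the right-hand side. The one group that changes is a trimethylsilyl group in the trimethylsilyl member and a methyl group in the methyl member. On the left-hand side it sits on C1, the diene's substituted end carbon. On the right-hand side it sits on the same atom, now a ring carbon bonded to C4.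

Which member has the lower, that is the more negative, reaction energy is said only for differences above 1.0 kcal/mol; reactants and products keep the structures optimised at B3LYP-D3(BJ)/def2-SVP, where their harmonic frequencies are computed as well; what is compared throughout is the reaction energy at B3LYP-D3(BJ)/def2-SVP in the gas phase; one definition serves both members: right-hand side less left-hand side, taken between the separate, relaxed molecules of the two sides; each free energy is that of ideal gases at 1 atm and 298.15 K; both reactions join two molecules into one; the entropy lost with the free motion of two molecules enters only the free energy, with a plus sign.

The trimethylsilyl member has a reaction energy of -49.4 kcal/mol in electronic energy, the methyl member one of -48.5 kcal/mol; neither is named as the lower, since 0.9 kcal/mol is too close to call.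

The trimethylsilyl member's reaction energy in free energy amounts to -30.3 kcal/mol, the methyl member's to -29.0 kcal/mol; the trimethylsilyl member's reaction energy is the lower of the two, by 1.3 kcal/mol.

The methyl member's reaction energy less the trimethylsilyl member's equals the energy of an exchange on paper, in which the methyl member's reaction runs forwards and the trimethylsilyl member's backwards.

From electronic energy to free energy, +19.1 kcal/mol is the shift of the trimethylsilyl member's reaction energy and +19.5 kcal/mol that of the methyl member's; that takes the difference from +0.9 kcal/mol to +1.3 kcal/mol: a change of 0.4 kcal/mol.

The count for this class covers 3,577 pairs built from 3,821 reactions: by size, reaction energies shift by 18.9 kcal/mol in the median and differences change by 0.4 kcal/mol; eight in ten differences change by no more than 0.8 kcal/mol; ranking is possible in electronic energy for 2,301 pairs: in free energy the ranking comes out the same in 2,071, opposite in none, too close to call in 230; this pair was itself counted.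

Given a further pair from this class, carry the difference in electronic energy over unchanged; eight times out of ten the difference in free energy lies within 0.8 kcal/mol of that; of the 2,301 ranked pairs the ranking survives in 2,071; single reaction energies are shifted at least twice as much, 18.9 kcal/mol against 0.4 kcal/mol in the median; the accuracy of the harmonic treatment is not what these counts test.

For this pair the rule is off by 0.4 kcal/mol, a miss within the 0.8 kcal/mol that covers eight pairs in ten; no ranking can be given in electronic energy; in free energy the trimethylsilyl member is the lower.

How often such an estimate holds was counted on some computed cases of the class; for further cases it may hold less often.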